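Which bonds change in this boryl cyclopentadiene, and what sits at the atoms where they change?

Begin with the groups on and next to the reacting atoms, in the reaction as drawn: `C[B:2](C)[C@H:1]1[CH:5]=[CH:6][CH:3]=[C:8]1c1ccc(Br)cc1>>C[B:2](C)[C@@H:5]1[CH:1]=[C:8](c2ccc(Br)cc2)[CH:3]=[CH:6]1`. As drawn, from left to right, this step is a [1,5]-sigmatropic shift of a boryl group around a cyclopentadiene ring.

The ring has five carbons, running C1, C5, C6, C3, C8 and back to C1. C1 is its one saturated carbon: it bears a hydrogen and the boron atom B2, and B2 carries two methyl groups. Boron has three bonds here, to C1 and to the two methyl carbons. C1 has two ring neighbours, and they differ. C5 bears a hydrogen and stands at one end of the double bond to C6. C8 bears a para-bromophenyl group and stands at one end of the double bond to C3. C6 and C3 each bear a hydrogen and are joined by a single bond, which links the two double bonds into a diene.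

In this step boron passes from C1 to the neighbour with the hydrogen, C5. The new bond B2-C5 forms, and B2-C1 breaks. Four ring bonds change their order: C1-C8 rises to a double bond, C6-C3 rises to a double bond, C5-C6 drops to a single bond, and C3-C8 drops to a single bond. The two methyl groups stay on boron, and the para-bromophenyl group stays on C8. New in the product is C5 as the saturated ring carbon, bearing boron and its hydrogen, and C1 keeps its hydrogen as a double-bonded carbon beside C8.

Geometries from B3LYP-D3(BJ)/def2-SVP; on them electronic energies in the gas phase, barriers from the reactant at its lowest located minimum. 3.1 kcal/mol at M06-2X/def2-TZVP, 3.8 kcal/mol at ωB97M-V/def2-TZVP: this step's barrier moves by +0.7 kcal/mol between the two. In its class, 44 steps computed alike, the same change comes to +0.6 kcal/mol in the median and to between 0.0 kcal/mol and +0.9 kcal/mol in eight of ten: this step lies inside that span. For a next step of this class computed alike: add the class's median to the barrier at M06-2X/def2-TZVP and allow for 0.6 kcal/mol: in eight of ten or more of these steps the sum lay that near the barrier at ωB97M-V/def2-TZVP. For this step the sum is 3.7 kcal/mol and the barrier at ωB97M-V/def2-TZVP 3.8 kcal/mol: 0.1 kcal/mol apart, within the allowance; without the median added the miss is 0.7 kcal/mol; this step is one of the 44 steps counted.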